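Let us put both structures on the board and read them slowly. The reactant is `Cc1ncc(O)[nH]1`, and with labels it is `C[c:7]1[nH][c:8](O)[cH:6][n:5]1`. It is a ring of five atoms. C7 carries the methyl group and sits between N5 and the nitrogen that bears a hydrogen. C8 carries the hydroxyl group and sits between that same nitrogen and C6. C6 bears one hydrogen and is joined to N5. So C7 and C8 are both bonded to the nitrogen with the hydrogen, and they have no bond to each other.

The product is `C[C:7]12N[C:8]1(O)[CH:6]=[N:5]2`. Here C8-C7 forms across the ring. With that bond in place, C7, C8 and the nitrogen between them make a ring of three atoms, and C7, C8, C6 and N5 make a ring of four atoms, the two rings sharing the new bond. The methyl group and the hydroxyl group now stand on the two shared carbons. In the drawing, C6-N5 is a double bond in the product, and C7 and C8 have only single bonds. The reacting atoms C7 and C8 at the transition state also form a ring of three atoms with the bridging nitrogen.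

What do we want to know? How high is the climb to such a bicycle? Where along the path does the transition state lie? Do the bonds change in one go or in stages? And how far apart are C7 and C8 at the two ends of the stretch in which the bonds change?

Two conventions go on the board. For the energies, the level is B3LYP-D3(BJ)/def2-SVP in the gas phase and the energies are given in electronic energy, unless something else is named; a barrier is counted from the minimum at the reactant end of the path. For the bonds, by bond order is meant the Wiberg bond order in the IAO basis.

We start at the reactant end of the stretch and look at the gap between the methyl-bearing carbon and the hydroxyl-bearing carbon. The calculation gives that at 2% of the stretch of the path in which the bonds change the electronic energy at B3LYP-D3(BJ)/def2-SVP in the gas phase is 106.1 kcal/mol above the minimum at the reactant end of the path, with C8-C7 at 1.99 Å (bond order 0.15).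

Next we ask where the top is. According to the calculation, the transition state lies at 19% of the stretch of the path in which the bonds change. Moreover, judged by how far the bond changes have come, the transition state is early. The calculation gives for the climb a barrier of 107.6 kcal/mol in electronic energy above the minimum at the reactant end of the path at B3LYP-D3(BJ)/def2-SVP in the gas phase. On the same geometries the calculation gives a barrier of 102.6 kcal/mol in electronic energy above the minimum at the reactant end of the path at ωB97M-V/def2-TZVP//B3LYP-D3(BJ)/def2-SVP in the gas phase.

Now the question of sequence, with four bonds on our list of changes. The calculation finds that along the path the bonds change in one stage. For the new bond itself, the calculation gives that C8-C7 is half changed at 38% of the stretch of the path in which the bonds change.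

What remains is the product end. There we look again at the same pair of carbons, now the shared edge of the two small rings, and at the energy that the molecule keeps there. The calculation gives that at 99% of the stretch of the path in which the bonds change the electronic energy at B3LYP-D3(BJ)/def2-SVP in the gas phase is 88.1 kcal/mol above the minimum at the reactant end of the path, with C8-C7 at 1.49 Å (bond order 0.90).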